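Look at the reactant `[H]/N=[C:2](/O[C:9](C)=[O:6])[C:5](C)=O` and read off what sits where. C2 is the carbon of the imine: it carries the nitrogen with its hydrogen, an oxygen that links it to C9, and the acetyl carbon C5. C9 bears a methyl group and the carbonyl oxygen O6. C5 bears a methyl group and a carbonyl oxygen of its own. Now the product, `[H]/N=[C:2]1/O[C:9]1(C)[O:6][C:5](C)=O`. What has become of these atoms? C2, the linking oxygen and C9 make up a ring of three atoms, and the acetyl group sits on O6. So C2-C9 forms, C5-O6 forms, C2-C5 breaks, and C9-O6 drops to a single bond. At the transition state the reacting atoms C2, C9, O6 and C5 form a ring of four atoms.

What would you say about this step with the drawings alone? A forecaster tried exactly that. The forecaster judged the product to be much less stable than the reactant, and it reasoned that the transition state should therefore be late. The forecaster thought that closing a small ring onto an ester carbonyl would be difficult. It reasoned that the imine carbon would be a weak nucleophile and that the carbon-carbon bond to be broken would not be activated, so the barrier was expected to be high. On the sequence, the forecaster pictured C2 reaching C9 at the outset, so that O6 would take on alkoxide character and could then pull the acetyl group off C2. The forecaster concluded that C2-C5 would change after C2-C9 and that the path would show two stages.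

Now follow the path itself. Two conventions come in here: energies are given in electronic energy at B3LYP-D3(BJ)/def2-SVP in the gas phase, unless something else is named, and a barrier is counted from the minimum at the reactant end of the path. Also, by bond order is meant the Wiberg bond order in the IAO basis, by charge the IAO charge.

Where do the four atoms stand close to the top of the climb? Watch the two new contacts and the old carbon-carbon bond side by side: at 49% of the stretch of the path in which the bonds change the electronic energy at B3LYP-D3(BJ)/def2-SVP in the gas phase is 83.3 kcal/mol above the minimum at the reactant end of the path, with C2-C9 at 1.71 Å (bond order 0.49), C5-O6 at 1.84 Å (0.38), C2-C5 at 2.05 Å (0.30). How high is the top itself? The calculation finds an 83.4 kcal/mol barrier in electronic energy above the minimum at the reactant end of the path at B3LYP-D3(BJ)/def2-SVP in the gas phase. Single points on the same geometries yield an 82.7 kcal/mol barrier in electronic energy above the minimum at the reactant end of the path at ωB97M-V/def2-TZVP//B3LYP-D3(BJ)/def2-SVP in the gas phase. On the height, the blind forecast of 46.0 kcal/mol for the barrier in electronic energy above the minimum at the reactant end of the path at B3LYP-D3(BJ)/def2-SVP in the gas phase lies 37.4 kcal/mol under the calculated value.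

And where along the way does the saddle point lie? The blind forecast that the transition state would be late does not hold: judged by how far the bond changes have come, the transition state is central.

Next, go to the product end and look at the same three distances once again, now with the small ring in place and the acetyl group on O6: at 97% of the stretch of the path in which the bonds change the electronic energy at B3LYP-D3(BJ)/def2-SVP in the gas phase is 37.8 kcal/mol above the minimum at the reactant end of the path, with C2-C9 at 1.46 Å (bond order 0.92), C5-O6 at 1.42 Å (0.89), C2-C5 at 2.50 Å (0.01).

Two questions are left. Which of the two bonds at C2 moves ahead of the other? As for that sequence, the blind forecast that C2-C9 would change before C2-C5 along the path has the bond orders leaning against it: close to the top they put the breaking of C2-C5 ahead, though the lead is not wide enough on every measure for a firm call. And how many stages does the path have? Regarding its shape, the forecast that the path would run in two stages does not hold: the path has a single stage.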